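The bonds to make in `Fc1cccc([C:2]#[N+:7][S-:5])c1.CC(C)(C)[C:3]#[CH:1]>>CC(C)(C)[c:3]1[c:2](-c2cccc(F)c2)[n:7][s:5][cH:1]1` are C2-C3 and S5-C1. As drawn, from left to right, this step is a 1,3-dipolar cycloaddition of a nitrile sulfide to an alkyne. The nitrile sulfide is a three-atom chain of carbon C2, nitrogen N7 and sulfur S5, in that order, with a formal positive charge on N7 and a formal negative charge on S5. C2 is the end that carries the aryl group, a phenyl ring with one fluorine meta to the point of attachment. The alkyne is a terminal one: C1 carries a hydrogen, and C3 carries a tert-butyl group. The product shows the pairing. The carbon end of the chain, C2, is bonded to C3, the alkyne carbon with the tert-butyl group, and the sulfur end, S5, is bonded to C1, the alkyne carbon with the hydrogen. C2-N7 is drawn as a triple bond on the left and as a ring bond on the right. C3-C1 is also drawn as a triple bond on the left and as a ring bond on the right. The product is an isothiazole, a five-membered ring made up of C1, C3, C2, N7 and S5. The aryl group and the tert-butyl group stand on neighbouring ring carbons, and the ring sulfur is bonded to the ring nitrogen. The product is drawn with no formal charges. The level is B3LYP-D3(BJ)/def2-SVP throughout, and the kind of energy is electronic; no structure was relaxed in a solvent model: each such model acts on the gas-phase geometries as they are; barriers are heights above the separated molecules. For this step the calculation gives a barrier of 12.2 kcal/mol in the gas phase and of 13.6 kcal/mol in a conductor-like polarizable continuum model of toluene: the change of medium shifts the barrier by +1.4 kcal/mol. In the class as counted, 413 steps, the shift of the barrier has +1.3 kcal/mol as its median and +1.0 kcal/mol to +2.0 kcal/mol as the span of eight in ten; this step belongs to those counted and lies within that span. Where a further step of this class comes in, add 1.3 kcal/mol to the value in the gas phase, and the result estimates that step's barrier in the conductor-like model of toluene, in most cases within 0.7 kcal/mol, the farthest that the span runs from its median; the margin takes up the spread of the shift: how near a continuum model comes to a real solvent is another matter; at 0.7 kcal/mol the margin is over half of the median's 1.3 kcal/mol: the rule says which way the barrier shifts rather than how far. Taking this step as the case, 12.2 kcal/mol plus 1.3 kcal/mol is 13.5 kcal/mol, while the conductor-like model of toluene gives 13.6 kcal/mol, a distance of 0.1 kcal/mol, inside the margin; with nothing added the gap would be 1.4 kcal/mol.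

How often such an estimate holds was counted on some computed cases of the class; for further cases it may hold less often.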